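What did the forecaster have in hand, and what not? It had the two drawn structures, the reactant `C[O:7][C:6](C)(O)[CH:4](C)[C:3]#N` and the product `C[O:7][CH:4](C)[C:6](C)(O)[C:3]#N`, the list of bonds that change, and the method. It had no energy, no length and no bond order.

The drawing itself says this. C4 and C6 are neighbours and stay joined. The methoxy oxygen O7 sits on C6, which also carries a hydroxyl group and a methyl group. The cyano carbon C3 sits on C4, next to a methyl group and a hydrogen. In the product the two groups have swapped carbons. C6-O7 breaks and C4-O7 forms. C4-C3 breaks and C6-C3 forms. The reacting atoms C3, C4, C6 and O7 make up a ring of four atoms at the transition state.

How would one get from there to a barrier? The forecaster pictured both migrating groups bridging the two carbons at once, each partly bonded to both. It reasoned that stretching two sigma bonds in one event should be costly. The forecaster judged the cyano group a good bridging migrant, and it thought the methoxy oxygen a reluctant one. The hydroxyl and methyl groups were expected to help somewhat by supporting positive character on the carbons. The forecaster concluded with a barrier that it expected to be costly yet reachable.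

And the geometry? The forecaster assumed a step close to thermoneutral with two coupled migrations, so the transition state should be central. The oxygen was expected to stand roughly midway between C4 and C6. The forming bond to C4 was guessed somewhat longer than the breaking bond to C6.

What has to be known first is where the oxygen stands. It starts with C6-O7 measuring 1.42 Å at the reactant end of the path, and the optimised saddle point has C6-O7 measuring 1.90 Å at the transition state. On that distance, the forecast of 1.95 Å for C6-O7 was 0.05 Å too long, which counts as a hit. The other oxygen contact comes next: the same structure shows C4-O7 measuring 1.78 Å, on its way to C4-O7 measuring 1.41 Å at the product end of the path. The blind forecast of 2.05 Å for C4-O7 at the transition state was 0.27 Å too long.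

Where is the cyano carbon meanwhile? The calculation finds C4-C3 measuring 2.36 Å and C6-C3 measuring 2.48 Å.

Lengths alone do not tell how far each bond has changed. A convention is needed here: bond orders are Wiberg bond orders in the IAO basis and charges are IAO charges, at B3LYP-D3(BJ)/def2-SVP. For the oxygen pair, C6-O7 stands at 63% of its change in bond order at the transition state, and C4-O7 stands at 50% of its change in bond order. For the cyano pair, C4-C3 stands at 79% of its change in bond order, while C6-C3 stands at 9% of its change in bond order. As for the sequence, along the path C4-C3 changes before C6-C3, and along the path the bonds change in one stage. How does charge sit on the travelling carbon? C3 goes from a charge of 0.13 e on C3 at the reactant end of the path to a charge of -0.34 e on C3 at the transition state. The unevenness of the four changes is expressed as a synchronicity of 0.73 at the transition state.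

Where does that put the saddle point between the two ends? On average the four forming and breaking bonds stand at 50% of their change in bond order at the transition state. Concerning its position, the blind forecast that the transition state would be central holds: this is a central transition state.

The remaining question is how high the saddle point lies. One convention first: energies are given in electronic energy at ωB97M-V/def2-TZVP//B3LYP-D3(BJ)/def2-SVP in the gas phase, unless something else is named, and a barrier is counted from the minimum at the reactant end of the path. The two minima are separated by a reaction energy in electronic energy between the minima at the two ends of the path at ωB97M-V/def2-TZVP//B3LYP-D3(BJ)/def2-SVP in the gas phase that comes to 8.1 kcal/mol. At this level the step is more uphill than the nearly thermoneutral one that the forecaster assumed. The climb to the four-membered arrangement comes out as a barrier of 86.4 kcal/mol in electronic energy above the minimum at the reactant end of the path at ωB97M-V/def2-TZVP//B3LYP-D3(BJ)/def2-SVP in the gas phase. Against that figure, the blind forecast of 52.0 kcal/mol for the barrier in electronic energy above the minimum at the reactant end of the path at ωB97M-V/def2-TZVP//B3LYP-D3(BJ)/def2-SVP in the gas phase was 34.4 kcal/mol too low.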